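I start with the two rings as drawn. One reactant is `O=C1OC(c2ccc(F)cc2)=C(Cl)C1=O` and the other is `CC(=O)OCC1=C(Cl)C(=O)C(=O)O1`. Each is a five-membered ring. The labelled structures are `Fc1ccc([C:6]2=[C:9](Cl)[C:8](=[O:7])[C:3](=[O:1])[O:10]2)cc1` and `CC(=O)OC[C:6]1=[C:9](Cl)[C:8](=[O:7])[C:3](=[O:1])[O:10]1`. O10 is bonded to C3 and C6. C3 carries O1, and its neighbour C8 carries O7. C9 bears the chlorine. C6 bears the group that varies: 4-fluorophenyl in one member, acetoxymethyl in the other.

Now the step itself. O10-C3 breaks and C3-C8 breaks. C3 keeps O1 and leaves as carbon monoxide, `[C-]#[O+]`. The ring opens to `[O:7]=[C:8]=[C:9](Cl)[C:6](=[O:10])c1ccc(F)cc1` in one member and to `CC(=O)OC[C:6](=[O:10])[C:9](Cl)=[C:8]=[O:7]` in the other. O10-C6 rises to a double bond, C9-C6 drops to a single bond, C8-C9 rises to a double bond and C3-O1 rises to a triple bond.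

I place the change. The varied group stands on C6, an atom that neither gains nor loses a neighbour in this step. C6 is next to O10, and O10 loses its bond to C3. Two of the bonds at C6 change order.

I have three open questions. What does swapping the 4-fluorophenyl group for the acetoxymethyl group do to the barrier? What happens at each breaking bond in each member? Where does the step end?

The barrier comes first, and I fix the terms for it. For the energies, the level is ωB97M-V/def2-TZVP//B3LYP-D3(BJ)/def2-SVP in the gas phase and the energies are given in electronic energy, unless something else is named; a barrier is counted from the reactant at its lowest located minimum. In the calculation, from the 4-fluorophenyl member to the acetoxymethyl member the barrier in electronic energy above the reactant at its lowest located minimum at ωB97M-V/def2-TZVP//B3LYP-D3(BJ)/def2-SVP in the gas phase goes down by 2.7 kcal/mol, from 33.0 kcal/mol to 30.3 kcal/mol.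

Now I look inside each transition state, and I fix the terms for bonds too: by bond order is meant the Wiberg bond order in the IAO basis, at B3LYP-D3(BJ)/def2-SVP. O10 is bonded to C6. The bond I ask about next is O10-C3, and then C3-C8. Which of the two has moved further in the 4-fluorophenyl member? At the transition state of the 4-fluorophenyl member, O10-C3 is further along than C3-C8. I put the same question to the acetoxymethyl member. At the transition state of the acetoxymethyl member, O10-C3 is further along than C3-C8.

How far have the two bonds come in each member, and how evenly? The two members are about the same in the mean share of their change in bond order that the two breaking bonds have made, the share of its change in bond order that O10-C3 has made, the share of its change in bond order that C3-C8 has made and the synchronicity, all at the transition state. Where on the path does the saddle point stand? The transition state is late in both members.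

That leaves the end of the step. I compare the separated products with the reactant in each member. The reaction energy in electronic energy between the separate, relaxed molecules of the two sides at ωB97M-V/def2-TZVP//B3LYP-D3(BJ)/def2-SVP in the gas phase for the 4-fluorophenyl member, 20.5 kcal/mol, is higher than that for the acetoxymethyl member, 16.0 kcal/mol.

Last, I take the barriers again, from the calculation that produced the geometries. The barrier in electronic energy above the reactant at its lowest located minimum at B3LYP-D3(BJ)/def2-SVP in the gas phase for the acetoxymethyl member, 30.1 kcal/mol, is lower than that for the 4-fluorophenyl member, 35.4 kcal/mol.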